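Which bonds have to be made and broken in `Fc1ccccc1[C:6]#[N+:2][S-:9].C[C:3]#[C:1]Br>>C[c:3]1[c:6](-c2ccccc2F)[n:2][s:9][c:1]1Br`, and how high is the barrier of this step?

Two bonds have to be made, C6-C3 and S9-C1, and the step as drawn breaks none. The step drawn here, read from left to right, is a 1,3-dipolar cycloaddition of a nitrile sulfide to an alkyne.

Let us take the two molecules in turn. The nitrile sulfide is `Fc1ccccc1[C:6]#[N+:2][S-:9]`. Its reacting part is a chain of three atoms: C6, N2 and S9. C6 is joined to N2 by a triple bond, N2 carries the positive formal charge, and S9, at the end of the chain, carries the negative one. C6 also bears a phenyl ring, which has a fluorine atom on the ring carbon next to the one attached to C6. S9 bears nothing beyond N2.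

The alkyne is `C[C:3]#[C:1]Br`. Its triple bond is C3-C1. C3 bears a methyl group and C1 a bromine atom, and neither carbon carries a hydrogen.

As drawn, the two ends of the chain pair with the two alkyne carbons in one particular way: C6 joins the methyl-bearing C3, and S9 joins the bromine-bearing C1. C6-N2 and C3-C1 each stay as links between their atoms: each is a triple bond on the left and a ring bond on the right.

What is new in `C[c:3]1[c:6](-c2ccccc2F)[n:2][s:9][c:1]1Br` is a five-membered ring of C6, N2, S9, C1 and C3, in which sulfur and nitrogen are neighbours. The ring carries the fluorophenyl group on C6, the methyl group on C3 and the bromine atom on C1, and it is drawn with no formal charges.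

The geometries come from B3LYP-D3(BJ)/def2-SVP; the barriers, electronic energies in the gas phase, count from the separated molecules. This step's barrier reads 10.5 kcal/mol at B3LYP-D3(BJ)/def2-SVP and 14.3 kcal/mol at ωB97M-V/def2-TZVP, a move by +3.8 kcal/mol. Its class, 298 steps computed alike, has a median of +3.9 kcal/mol for that change, with eight of ten from +3.2 kcal/mol to +5.3 kcal/mol: this step lies inside that span. What to allow for on a next step of this class computed alike: 1.4 kcal/mol around the barrier at B3LYP-D3(BJ)/def2-SVP with the class's median added, as in eight of ten or more of these steps. Tried on this step: 14.4 kcal/mol expected, 14.3 kcal/mol found at ωB97M-V/def2-TZVP: off by 0.1 kcal/mol, inside the allowance.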